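In `O=C/[CH:8]=[CH:3]/[CH2:7][SiH3:1]>>O=C[C@@H:8]([CH:3]=[CH2:7])[SiH3:1]` two bonds at silicon change: Si1-C7 breaks and Si1-C8 forms. The step drawn here, read from left to right, is a 1,3-silyl shift of an allylsilane.

The silyl group sits on C7, the methylene carbon, which is joined to C3. C3 carries the double bond to C8, and C8 bears the carbonyl group. Across the same step C7-C3 rises to a double bond and C3-C8 drops to a single bond. Silicon therefore has to travel from one end of a three-carbon chain to the other. Does it let go of C7 before it holds C8, or the reverse? And does the chain between them keep pace?

The transition state has the s-cis shape: the oxygen of the carbonyl group lies on the same side of its bond to C8 as the double bond C3-C8. How far is silicon from its two carbons there? The optimised structure has 2.37 Å for Si1-C8 and 2.46 Å for Si1-C7 at the transition state. Against these stand Si1-C7 measuring 1.91 Å at the reactant end of the path and Si1-C8 measuring 1.93 Å at the product end of the path.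

Now the bonds themselves. Charges are IAO charges and bond orders are Wiberg bond orders in the IAO basis, at B3LYP-D3(BJ)/def2-SVP. Which of the two has come further? Si1-C7 has covered 80% of the way to its product bond order at the transition state, and Si1-C8 has covered 25% of the way to its product bond order. The saddle point has Si1-C7 with a bond order of 0.20 and Si1-C8 with a bond order of 0.22. As for the sequence, along the path Si1-C8 lags behind Si1-C7.

And the chain? At this point it has C7-C3 with a bond order of 1.41 at the transition state and C3-C8 with a bond order of 1.17.

Which of the reacting atoms takes up electrons on the way? Silicon runs from 0.64 e on Si1 at the reactant end of the path to 0.75 e on Si1 at the transition state. At the carbon it leaves, the charge runs from -0.51 e on C7 at the reactant end of the path to -0.35 e on C7 at the transition state. At the carbon it approaches, the charge runs from -0.22 e on C8 at the reactant end of the path to -0.34 e on C8 at the transition state.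

Where between reactant and product does the saddle point lie? The two forming and breaking bonds have made 52% of their change in bond order on average, and the saddle point is central. Is there any intermediate stop on the way? The path runs in one stage.

How high is the climb? Unless something else is named, an energy here is an enthalpy at ωB97M-V/def2-TZVP on geometries from B3LYP-D3(BJ)/def2-SVP in the gas phase, and a barrier is counted from the reactant at its lowest located minimum. For this step the calculation gives a barrier in enthalpy above the reactant at its lowest located minimum at ωB97M-V/def2-TZVP//B3LYP-D3(BJ)/def2-SVP in the gas phase that comes to 41.6 kcal/mol.

Where does the step end? The two sides are separated by a reaction energy in enthalpy between the separate, relaxed molecules of the two sides at ωB97M-V/def2-TZVP//B3LYP-D3(BJ)/def2-SVP in the gas phase that comes to 4.5 kcal/mol.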